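What does putting a trifluoromethoxy group in place of one methyl group on the alkene do to this ring closure?

I write both reactions down. The methyl member: `CC(=O)[N-:7]/[N+:5](C)=[N:2]/C.C/[CH:1]=[CH:9]/C>>CC(=O)[N:7]1[N:5](C)[N:2](C)[C@@H:1](C)[C@@H:9]1C`. The trifluoromethoxy member: `CC(=O)[N-:7]/[N+:5](C)=[N:2]/C.C/[CH:1]=[CH:9]/OC(F)(F)F>>CC(=O)[N:7]1[N:5](C)[N:2](C)[C@H:1](C)[C@H:9]1OC(F)(F)F`.

I read them atom by atom. The molecule that is common to both carries an acetyl group on N7, which bears the negative charge. N5 bears the positive charge and a methyl group. N2 also bears a methyl group. N2-N5 is drawn double and drops to a single bond. C1-C9 is drawn double and drops to a single bond. Two bonds form: N2-C1 and N7-C9. In the product N7, N5, N2, C1 and C9 make a ring of five atoms.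

Now the change. C1 carries a methyl group in both members. C9 carries the group that varies, and C9 gains a bond in this step. The change sits directly on a reacting atom.

That leaves me three questions. What happens to the barrier? Do the two new bonds stand differently at the transition state once C9 carries the new group? Where does each reaction end?

I take the barrier now. The level is ωB97M-V/def2-TZVP//B3LYP-D3(BJ)/def2-SVP in the gas phase and the energies are given in electronic energy, unless something else is named; a barrier is counted from the separated molecules. In the calculation, from the methyl member to the trifluoromethoxy member the barrier in electronic energy above the separated molecules at ωB97M-V/def2-TZVP//B3LYP-D3(BJ)/def2-SVP in the gas phase goes down by 3.0 kcal/mol, from 11.0 kcal/mol to 8.0 kcal/mol.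

On to the transition states, where the reacting atoms form a ring of five atoms in each member. Bond orders are Wiberg bond orders in the IAO basis, at B3LYP-D3(BJ)/def2-SVP. N7-C9 is the new bond on the changed carbon. N2-C1 is the new bond at the other alkene carbon. I want both lengths for each member, starting with the methyl member. N2-C1 at the transition state of the methyl member, 2.18 Å, and N7-C9, 2.19 Å, are about the same. How far has each bond come there? At the transition state of the methyl member, N2-C1 and N7-C9 are about equally far along.

I turn to the trifluoromethoxy member and ask the same of the same two bonds. N2-C1 at the transition state of the trifluoromethoxy member, 2.16 Å, and N7-C9, 2.16 Å, are about the same. As for progress, N2-C1 and N7-C9 are about equally far along at the transition state of the trifluoromethoxy member.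

Now I set the two members side by side: the two members are about the same in the N2-C1 distance, the N7-C9 distance, the mean share of their change in bond order that the two forming bonds have made and the synchronicity, all at the transition state. Where do these saddle points sit on the path? The transition state is early in both members.

I go on to the end of the path, the finished ring. The reaction energy in electronic energy between the separate, relaxed molecules of the two sides at ωB97M-V/def2-TZVP//B3LYP-D3(BJ)/def2-SVP in the gas phase for the methyl member, -48.1 kcal/mol, is higher than that for the trifluoromethoxy member, -53.7 kcal/mol.

One more look at the barriers. The barrier in electronic energy above the separated molecules at B3LYP-D3(BJ)/def2-SVP in the gas phase for the methyl member, 3.9 kcal/mol, is higher than that for the trifluoromethoxy member, 0.0 kcal/mol.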